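Bonds to make and break in `COC(=O)[C@@H]1[C@@H](OC)[C@H:8]2[CH:4]=[CH:9][C@@H:2]1[C:5](=O)[O:3]2>>O=[C:5]=[O:3].COC(=O)[C@@H]1[C@@H](OC)[CH:8]=[CH:4][CH:9]=[CH:2]1`: C2-C5 and C8-O3 break, and no new bond joins atoms that were apart. The reactant has a six-membered carbon ring with one double bond in it. Across that ring runs a two-atom link: C2 carries C5, C8 carries O3, C5 and O3 are bonded to each other, and C5 also bears a carbonyl oxygen. The ring double bond is C9-C4, with C9 attached to C2 and C4 attached to C8. The remaining two ring carbons are bonded to each other: the one next to C2 bears a methyl ester group, the one next to C8 a methoxy group. C5 and O3 leave as carbon dioxide, in which O3-C5 rises to a double bond beside the carbonyl oxygen of C5. In the ring, C2-C9 and C4-C8 rise to double bonds and C9-C4 drops to a single bond, giving a cyclohexadiene in which C2 and C8 are each a doubly bonded carbon bearing one hydrogen.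

This reaction's class has a card (a summary in numbers, counted over reactions of one class), which rests on 34 reactions of our own computing; each is, as drawn, a retro-Diels-Alder loss of carbon dioxide from the bicyclic adduct of a 2-pyrone and an alkene; all of them start from the adduct of 2-pyrone and an (E)-1,2-disubstituted alkene. A barrier counts from the minimum at the reactant end of the path; all energies are electronic, at ωB97M-V/def2-TZVP//B3LYP-D3(BJ)/def2-SVP in the gas phase. The card's median barrier is 39.5 kcal/mol, and eight of ten of its barriers lie between 38.1 kcal/mol and 40.4 kcal/mol. Estimating each member by the median of all the others gives a mean absolute error of 0.8 kcal/mol, and 94% of the members come out within two kcal/mol. Left out in its turn, this reaction is given 39.5 kcal/mol. 38.9 kcal/mol is the barrier from this reaction's own calculation. This reaction's barrier falls inside the span of eight of ten of the card's barriers. Estimate and calculation lie 0.6 kcal/mol apart, the estimate too high; on the mean the card errs by 0.8 kcal/mol, so this miss is the smaller. At the saddle point, for C2-C5 eight of ten of the card's reactions have 1.77 Å to 1.81 Å, the card estimates 1.79 Å, and the calculation gives 1.77 Å; for C8-O3 eight of ten of the card's reactions have 2.15 Å to 2.21 Å, the card estimates 2.18 Å, and the calculation gives 2.20 Å.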